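How far along its path does the saddle point of this step lie, and does the step go with the others of its class?

Let us begin at the reactant end of the path, where no bond has started to change, and set the whole step down as drawn: `C[C:4]1=[C:5](c2ccc(F)cc2)[CH2:1][N:8]=[N:3][CH2:6]1>>C[C:4]([C:5](c1ccc(F)cc1)=[CH2:1])=[CH2:6].[N:8]#[N:3]`. The step drawn here, read from left to right, is a retro-Diels-Alder loss of dinitrogen from a 3,6-dihydropyridazine to a diene.

Take the reactant atom by atom. Its reacting core is one ring of six atoms. Walking round that ring from the methylene carbon C1, we meet N8, N3, the other methylene carbon C6, then C4 and C5, and so come back to C1. The ring has two double bonds as drawn: the nitrogen-nitrogen bond N3-N8 and the carbon-carbon bond C5-C4.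

Now the groups. C4 carries a methyl group. C5 carries a fluorophenyl group, a benzene ring with its fluorine para to the point of attachment. C1 and C6 each carry two hydrogens. N3 and N8 carry no substituent: each is bonded only to the other nitrogen and to one methylene carbon. The two sides of the ring differ as drawn. C1, bonded to N8, stands next to C5, the carbon with the fluorophenyl group. C6, bonded to N3, stands next to C4, the carbon with the methyl group.

Next, read across to the right-hand side of the reaction. Two bonds break, C1-N8 and C6-N3, and the ring is open. The two nitrogens leave as dinitrogen, `[N:8]#[N:3]`, bonded to each other alone, and N3-N8 rises to a triple bond. The four carbons that stay behind form the chain C1, C5, C4, C6 of the diene `[CH2:6]=[C:4](C)[C:5](=[CH2:1])c1ccc(F)cc1`. In that chain C1-C5 rises to a double bond, C4-C6 rises to a double bond, and C5-C4 drops to a single bond. C1 and C6 keep their two hydrogens each and become the methylene ends of the diene. The methyl group stays on C4 and the fluorophenyl group stays on C5 through the whole step.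

Energies are electronic, at B3LYP-D3(BJ)/def2-SVP in the gas phase, counted from the minimum at the reactant end of the path; how far a bond has come means the share made of its change in Wiberg bond order between the path's two ends. 11.8 kcal/mol is the barrier, -30.5 kcal/mol the reaction energy. The saddle point in numbers: C1-N8 1.80 Å (bond order 0.60) and C6-N3 1.89 Å (bond order 0.55). On the mean the two breaking bonds have come 40% of their way at the saddle point; the 274 steps of its class computed alike show a median of 38%, eight of ten between 35% and 41%: this step lies at the upper edge of that span, within a point of its end. These steps split at their median reaction energy, -31.5 kcal/mol: the more downhill half has its saddle points at a median of 38%, the other half at 39%: within a point of each other: in this class the two halves do not part; this step is of the less downhill half. From class to class: of the 87 classes computed alike, the third whose median reaction energies are the most downhill (-107.9 kcal/mol to -31.5 kcal/mol) has its classes' saddle points at a median of 27%, the middle third 39%, the third at the uphill end (-9.5 kcal/mol to +39.7 kcal/mol) 51%; this step's class, at -31.5 kcal/mol, is of the first third; for related steps textbooks know this direction, the more downhill the earlier the saddle point, as the Hammond postulate. On a next step of this step's class allow for 3 points to either side of the class's median: eight of ten or more of its steps lie within that. B3LYP-D3(BJ)/def2-SVP puts this step's reaction energy too high: on the same geometries ωB97M-V/def2-TZVP gives -35.6 kcal/mol. At ωB97M-V/def2-TZVP the median reaction energy for this step's class would be about -36 kcal/mol in place of -31.5 kcal/mol.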